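A ketene and an enol ether: the forecaster thought at once of a four-membered ring built from the two. I want to follow that thought and then check it, item by item.

What do I see first? I see `O=C=CF` and `C=COCC`, and the product `CCO[C@@H]1CC(=O)[C@H]1F`. The whole change is `O=[C:6]=[CH:1]F.CCO[CH:9]=[CH2:8]>>CCO[C@H:9]1[C@H:1](F)[C:6](=O)[CH2:8]1`. To fix the names, partner A is `O=[C:6]=[CH:1]F`, which bears C1 and C6, and partner B is `[CH2:8]=[CH:9]OCC`, which bears C8 and C9. C6 is the middle carbon of the ketene, with the oxygen on one side and C1 on the other. C1 carries the fluorine. C8 is the methylene end of the alkene. C9 carries the ethoxy group. The product is a four-membered ring with a ketone in it. Two new bonds are needed: C6-C8 forms and C1-C9 forms.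

Now the forecaster's line of thought. The forecaster reasoned that C6 would be the electrophilic site of the ketene. It reasoned that the ethoxy group should push electron density onto C8 and that C9 should be able to carry positive charge. The forecaster concluded that C6-C8 would be the dominant bond at the saddle point. It expected C1-C9 to trail, since the fluorine-bearing end of the ketene was thought to rotate into place only towards the end of the path. The forecaster pictured C6-C8 as a partly made bond and expected C1-C9 to be still a long contact.

On the barrier, the forecaster argued that fluorine should make the ketene more electrophilic and that the ethoxy group should make the alkene more nucleophilic. It reasoned that the polar character of the saddle point would then be stabilised, so the climb should be an easy one for a cycloaddition. On the position, the forecaster judged that the overall geometry would still look like the two separate molecules, and it committed to early.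

That is the expectation. I commit to checking geometry before energy.

How close are C6 and C8 at the saddle point? The optimised structure has C6-C8 measuring 1.94 Å at the transition state. The forecast of 1.95 Å for C6-C8 came out 0.01 Å too long, which counts as a hit. For reference, the ring ends with C6-C8 measuring 1.53 Å at the product end of the path.

Next distance, same structure. I find C1-C9 measuring 2.72 Å at the transition state. On that contact, the forecast of 2.85 Å for C1-C9 came out 0.13 Å too long, which counts as a hit. The finished ring shows C1-C9 measuring 1.55 Å at the product end of the path.

Lengths are one view. Bond orders are another, and I need to say what they mean: the bond orders are of Wiberg's kind, in the IAO basis and the charges are IAO charges, at B3LYP-D3(BJ)/def2-SVP. In these terms C6-C8 has made 45% of its change in bond order at the transition state, and C1-C9 has made 12% of its change in bond order. Averaging is done for me: the two forming bonds have made 28% of their change in bond order on average. Where on the path does that place the saddle point? The blind forecast that the transition state would be early holds: the transition state is early.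

How does charge move between the two molecules? In the calculation, partner B has given up 0.29 e of charge at the transition state.

Now energy. A convention comes before any number: unless something else is named, an energy here is an electronic energy at B3LYP-D3(BJ)/def2-TZVP on geometries from B3LYP-D3(BJ)/def2-SVP in the gas phase, and a barrier is counted from the separated molecules. What does bending the two molecules cost? Reaching the saddle-point geometry takes 17.4 kcal/mol of electronic energy to distort partner A into its transition-state shape at B3LYP-D3(BJ)/def2-SVP in the gas phase. The other molecule needs 8.1 kcal/mol of electronic energy to distort partner B into its transition-state shape at B3LYP-D3(BJ)/def2-SVP in the gas phase. Against these costs stands an electronic interaction energy of -22.9 kcal/mol between the two distorted partners at the transition state at B3LYP-D3(BJ)/def2-SVP in the gas phase. On the geometry's own level this leaves a barrier of 2.5 kcal/mol in electronic energy above the separated molecules at B3LYP-D3(BJ)/def2-SVP in the gas phase.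

What lies at the end of the path? The ring formation comes with a -32.4 kcal/mol reaction energy in electronic energy between the separate, relaxed molecules of the two sides at B3LYP-D3(BJ)/def2-TZVP//B3LYP-D3(BJ)/def2-SVP in the gas phase.

One item is left, the climb itself. The computed result is a barrier of 4.5 kcal/mol in electronic energy above the separated molecules at B3LYP-D3(BJ)/def2-TZVP//B3LYP-D3(BJ)/def2-SVP in the gas phase. Set against it, the blind forecast of 12.0 kcal/mol for the barrier in electronic energy above the separated molecules at B3LYP-D3(BJ)/def2-TZVP//B3LYP-D3(BJ)/def2-SVP in the gas phase came out 7.5 kcal/mol too high. On the same geometries the more reliable ωB97M-V/def2-TZVP gives this step a reaction energy of -39.6 kcal/mol.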